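How high is the barrier to turning this amide? Let us begin with the drawing.

`c1n[c:4]([NH:7][C:6](=[O:5])[CH3:1])[n:2]cc1NC(c1c2c(ccc1Cl)c(no2)Nc1cc(ccc1)C(F)(F)F)=O`

Carbonyl carbon C6 carries methyl C1 and oxygen O5, and it is bonded to N7. That nitrogen holds H7 and joins the six-membered pyrimidine ring at C4, which stands between two ring nitrogens, one of them N2. Across the ring, a second amide links the pyrimidine to a chlorinated benzisoxazole, which in turn bears a trifluoromethyl-substituted anilino group. The step is a rotation around the bond from carbon to nitrogen in an N-aryl amide. The moving part is C6-N7, with the acetyl group on one side and the pyrimidine ring on the other. A neural network potential named OrbMol v2 provided geometries and energies.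

Working from the drawing alone, the forecaster reasoned that turning about C6-N7 cost the amide its partial double bond, as the lone pair on N7 swung out of line with the carbonyl. That lone pair was already shared with the very electron-poor pyrimidine ring through C4, so the forecaster judged the amide resonance weaker than in an ordinary secondary amide, with the ring still able to stabilise N7 in the transition state. The forecaster then pictured the start, with the ring beside O5, and saw that a planar arrangement pressed a ring nitrogen lone pair, such as that of N2, against O5, a repulsion that lifted the start and trimmed the barrier further. At the end the ring lay beside methyl C1, and the forecaster thought this crowding gentle, as the flanking ring nitrogen carried no hydrogen and its lone pair perhaps even touched the methyl hydrogens favourably. The usual preference for the start was therefore judged mostly cancelled, leaving the end only slightly above it. The distant benzisoxazole portion was set aside as barely relevant, and only a moderate stretching of C6-N7 was foreseen at the transition state.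

Now for the calculation. Barriers start from the first minimum, in gas-phase electronic energy. It gives a barrier of 8.4 kcal/mol. The barrier comes from a single initial conformer. For the barrier the forecast came to 13.5 kcal/mol, 5.1 kcal/mol too high. The step ends 4.4 kcal/mol below its start. The same profile gives 12.8 kcal/mol for the reverse step. On end minus start the forecaster said 1.0 kcal/mol, which is 5.4 kcal/mol too high.

Watch the two atoms on N7 as the acetyl group turns, C4 and H7. At the outset C4 stands on the side of O5, and at the finish H7 does. At the top C4 and H7 straddle the carbonyl plane and lean toward O5. The dihedral angle O5-C6-N7-H7 runs from about 170° at the outset to 77° at the top and to about 0° at the finish. The torsion O5-C6-N7-C4 is about 0° at the outset, -60° at the top and about 180° at the finish.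

Now read the bonds. C6-N7 moves from 1.39 Å through 1.46 Å at the top to 1.39 Å. On the axis at the transition state the forecaster named 1.43 Å, which is 0.03 Å too short. C6-O5 reads 1.20 Å at the top, against 1.20 Å at the outset and 1.21 Å at the finish. C6-C1 is 1.51 Å at the outset, 1.50 Å at the top and 1.50 Å at the finish. The potential mimics ωB97M-V in def2-TZVPD.

Last, look at N7 and the ring. The total of the bond angles around N7 is 359° at the outset, about 345° at the top and 360° at the finish. At the outset the tilt about N7-C4, counted from flat, is about 20°, at the top about 30°, at the finish about 0°. Just one of the two paths over the top was calculated.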